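Which groups sit on or next to the reacting atoms? The 3-pyridyl member is drawn as `c1ccc([C:6]#[N+:4][S-:3])cc1.c1cncc(C[C:9]#[CH:7])c1>>c1ccc(-[c:6]2[n:4][s:3][cH:7][c:9]2Cc2cccnc2)cc1`. The partner `[S-:3][N+:4]#[C:6]c1ccccc1` carries a phenyl ring on C6, with N4 beside it and S3 at the end of the chain. The alkyne `[CH:7]#[C:9]Cc1cccnc1` has a hydrogen on C7 and a methylene on C9. Two bonds form, C6-C9 and S3-C7, and a ring closes.

Where does the change sit? The trifluoromethyl member keeps `[S-][N+]#Cc1ccccc1` and takes `[CH:7]#[C:9]CC(F)(F)F` as its alkyne. The methylene stays on C9, and the group attached to it differs: a 3-pyridyl ring in one member, a trifluoromethyl group in the other. That group stands next to C9 and on neither of the new bonds.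

What should the change do to the barrier? From the structures one would expect each group to act on the reacting carbons inductively and weakly through the saturated carbon. The forecaster reasoned that the trifluoromethyl group should lower the alkyne orbitals a little more than the pyridyl ring and give a slightly lower barrier. The forecaster expected the pyridyl ring to pick up a small stabilizing contact with the phenyl ring at the transition state. It reasoned that these two effects would roughly cancel, and it concluded that the two barriers would come out the same.

Unless the sentence names something else, read every energy as electronic energy at ωB97M-V/def2-TZVP on geometries from B3LYP-D3(BJ)/def2-SVP in the gas phase and every barrier as measured from the separated molecules. On the two barriers themselves: the blind forecast that the two barriers would come out about the same does not hold: the barrier in electronic energy above the separated molecules at ωB97M-V/def2-TZVP//B3LYP-D3(BJ)/def2-SVP in the gas phase for the trifluoromethyl member, 11.0 kcal/mol, is higher than that for the 3-pyridyl member, 8.6 kcal/mol. The blind forecast of 0.6 kcal/mol for the gap between the two barriers in electronic energy above the separated molecules at ωB97M-V/def2-TZVP//B3LYP-D3(BJ)/def2-SVP in the gas phase came out 1.8 kcal/mol too small. Set side by side, the barrier in electronic energy above the separated molecules at ωB97M-V/def2-TZVP//B3LYP-D3(BJ)/def2-SVP in the gas phase of the 3-pyridyl member lies 2.4 kcal/mol below that of the trifluoromethyl member.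

What do the two transition states look like? The bond orders are of Wiberg's kind, in the IAO basis, at B3LYP-D3(BJ)/def2-SVP. The varied group stands next to C9. The bond to ask about next is C6-C9, then S3-C7. Across the pair, the two members are about the same in the C6-C9 distance, the S3-C7 distance, the mean share of their change in bond order that the two forming bonds have made and the synchronicity, all at the transition state. Within each member, S3-C7 and C6-C9 are about equally far along at the transition state of the 3-pyridyl member, and S3-C7 and C6-C9 are about equally far along at the transition state of the trifluoromethyl member. Along the path, the transition state is early in both members.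

Where does the step end? The 3-pyridyl member comes to a reaction energy for the 3-pyridyl member of -85.6 kcal/mol in electronic energy between the separate, relaxed molecules of the two sides at ωB97M-V/def2-TZVP//B3LYP-D3(BJ)/def2-SVP in the gas phase. The trifluoromethyl member comes to a reaction energy for the trifluoromethyl member of -86.6 kcal/mol in electronic energy between the separate, relaxed molecules of the two sides at ωB97M-V/def2-TZVP//B3LYP-D3(BJ)/def2-SVP in the gas phase.

What do the two barriers come to at the other level named above? The barrier in electronic energy above the separated molecules at B3LYP-D3(BJ)/def2-SVP in the gas phase for the trifluoromethyl member, 7.5 kcal/mol, is higher than that for the 3-pyridyl member, 4.4 kcal/mol.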